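Notes to self, on one step of one acylsilane: `CC(=O)c1ccc([SiH2:3][C:6](C)=[O:2])cc1>>CC(=O)c1ccc([SiH2:3][O:2][C:6]C)cc1`.

The forecaster pictured silicon bridging the carbon-oxygen bond and partly bonded to both ends at once. As drawn, from left to right, this step is a 1,2-shift of silicon from carbon to oxygen in an acylsilane.

Worth reading the drawing slowly before going on. On the left, Si3 carries two hydrogens and a benzene ring, and that ring has an acetyl group para to silicon. Si3 is also bonded to C6, which carries a methyl group and a double bond to O2. On the right, Si3 is bonded to O2, O2 is bonded to C6, and C6 is a divalent carbon that keeps its methyl group. Si3-O2 forms, Si3-C6 breaks, and C6-O2 drops to a single bond. The acetyl group on the ring looks the same on both sides.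

Now the reasoning from the structures alone. The forecaster reasoned that silicon would tolerate a bridged arrangement well. The forecaster argued that the strong affinity of silicon for oxygen would pull the migration along. The forecaster assumed that the aryl group on Si3 would perturb the barrier only marginally. The forecaster judged that the product would lie well above the acylsilane, because a carbon-oxygen double bond and a silicon-carbon bond would be traded for a silicon-oxygen single bond and a divalent carbon. The forecaster concluded that a step of this kind should have a late transition state that looks like the product. Si3-O2 should then be close to a normal single bond, and Si3-C6 should be considerably lengthened beyond its normal value. The forecaster guessed a value for the barrier and one for each of the two distances.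

From here on, the calculation speaks. Start with the saddle point itself, which the calculation locates with a single imaginary frequency of 140i cm-1. Which atoms move in that mode? Of the stretching of the two forming and breaking bonds in the imaginary mode, Si3-O2 makes up 13%, and of the stretching of the two forming and breaking bonds in the imaginary mode, Si3-C6 makes up 87%.

Then the distances, beginning with the bond that breaks. The optimised acylsilane has Si3-C6 at 1.95 Å at the reactant end of the path. The saddle point has Si3-C6 at 2.11 Å at the transition state. The forecast of 2.25 Å for Si3-C6 is 0.14 Å longer than the calculated value and counts as a hit.

The bond that forms comes next. At the saddle point the structure shows Si3-O2 at 1.80 Å. The forecast of 1.90 Å for Si3-O2 is 0.10 Å longer than the calculated value and counts as a hit. For comparison, the optimised product has Si3-O2 at 1.74 Å at the product end of the path.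

Now the climb itself. Barriers are counted from the minimum at the reactant end of the path; unless something else is named they are given in free energy (harmonic, 1 M), in the gas phase, at ωB97M-V/def2-TZVP//B3LYP-D3(BJ)/def2-SVP. The step comes out with a barrier in free energy (harmonic, 1 M) above the minimum at the reactant end of the path at ωB97M-V/def2-TZVP//B3LYP-D3(BJ)/def2-SVP in the gas phase that comes to 27.5 kcal/mol. The blind forecast of 29.0 kcal/mol for the barrier in free energy (harmonic, 1 M) above the minimum at the reactant end of the path at ωB97M-V/def2-TZVP//B3LYP-D3(BJ)/def2-SVP in the gas phase lies 1.5 kcal/mol over the calculated value and counts as a hit. For the divalent carbon at the other end of the step, the computed profile has a reaction energy in free energy (harmonic, 1 M) between the minima at the two ends of the path at ωB97M-V/def2-TZVP//B3LYP-D3(BJ)/def2-SVP in the gas phase that comes to 25.7 kcal/mol.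

What remains is how charge and bonding have moved by the saddle point. By bond order is meant the Wiberg bond order in the IAO basis, by charge the IAO charge, at B3LYP-D3(BJ)/def2-SVP. Silicon starts with 0.69 e on Si3 at the reactant end of the path and reaches 0.94 e on Si3 at the transition state. The oxygen goes from -0.37 e on O2 at the reactant end of the path to -0.46 e on O2 at the transition state. The carbon goes from 0.15 e on C6 at the reactant end of the path to 0.05 e on C6 at the transition state.

Last come the bonds themselves. The saddle point has an Si3-O2 bond order of 0.49, an Si3-C6 bond order of 0.39 and a C6-O2 bond order of 1.56. Measured against the two ends of the path, Si3-O2 has covered 72% of the way to its product bond order, and Si3-C6 has covered 59% of the way to its product bond order. The two forming and breaking bonds have made 65% of their change in bond order on average, with a synchronicity of 0.90 at the transition state. On the look of the transition state, the blind forecast that the transition state would be late holds: the transition state is late.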